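Let us start with what hangs on the atoms that react. We put the two molecules on the board: `CC/[CH:4]=[N+:7](/C)[O-:6]` and `C[C:2](C)=[CH2:9]`. In the nitrone, C4 carries an ethyl group and a hydrogen and is double-bonded to N7. N7 carries a methyl group and a positive formal charge, and O6 on N7 carries the negative one. In the alkene, C2 carries two methyl groups, and C9 is a bare methylene end.

The alkene can meet C4 and O6 in two ways. Each way closes a five-membered ring, and two bonds form in each. On the substituted carbon at carbon path, drawn as `CC/[CH:4]=[N+:7](/C)[O-:6].C[C:2](C)=[CH2:9]>>CC[C@H:4]1[N:7](C)[O:6][CH2:9][C:2]1(C)C`, C4-C2 and O6-C9 form, and we arrive at `CC[C@H]1N(C)OCC1(C)C`. On the substituted carbon at oxygen path, drawn as `CC/[CH:4]=[N+:7](/C)[O-:6].C[C:2](C)=[CH2:9]>>CC[C@H:4]1[N:7](C)[O:6][C:2](C)(C)[CH2:9]1`, C4-C9 and O6-C2 form, and we arrive at `CC[C@@H:4]1[CH2:9][C:2](C)(C)[O:6][N:7]1C`. In both, C4-N7 drops to a single bond and the alkene double bond drops to a single bond. The carbon with the two methyl groups lands on C4 on one path and on O6 on the other.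

The forecaster reasoned that the methyl groups on C2 would push electron density toward C9 and would make C9 the nucleophilic end of the alkene. It thought that C4 would be the electrophilic end of the nitrone and O6 its nucleophilic end. The forecaster reasoned that this matching would pair C4 with C9 and O6 with C2. The forecaster argued that a new C4-C2 bond would set the ethyl-bearing carbon right beside the carbon with two methyl groups, and that a quaternary centre next to the unsubstituted oxygen would meet far less of this. The forecaster expected that the substituted carbon at oxygen path would have the lower barrier, and that the meeting of the ethyl and methyl groups would be the main contributor. The forecaster judged that the gap would be a clear one.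

Here the level is ωB97M-V/def2-TZVP//B3LYP-D3(BJ)/def2-SVP in the gas phase, energies are told in electronic energy and a barrier is measured from the separated molecules, save where something else is named. The blind forecast that the substituted carbon at oxygen path would have the lower barrier holds: the barrier in electronic energy above the separated molecules at ωB97M-V/def2-TZVP//B3LYP-D3(BJ)/def2-SVP in the gas phase on the substituted carbon at carbon path, 21.6 kcal/mol, is higher than that on the substituted carbon at oxygen path, 15.2 kcal/mol. On the size of the gap, the blind forecast of 4.0 kcal/mol for the gap by which the substituted carbon at oxygen path would lie below the other, both barriers taken in electronic energy above the separated molecules at ωB97M-V/def2-TZVP//B3LYP-D3(BJ)/def2-SVP in the gas phase, came out 2.4 kcal/mol too small. In the calculation, the substituted carbon at oxygen path is favoured over the substituted carbon at carbon path, of the paths computed, and the barrier in electronic energy above the separated molecules at ωB97M-V/def2-TZVP//B3LYP-D3(BJ)/def2-SVP in the gas phase of the substituted carbon at oxygen path lies 6.4 kcal/mol below that of the substituted carbon at carbon path.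

What do the two saddle points look like? In both, the reacting atoms form a ring of five atoms. For the charges and the progress of the bonds, bond orders are Wiberg bond orders in the IAO basis and charges are IAO charges, at B3LYP-D3(BJ)/def2-SVP. The optimised structure on the one side has C4-C2 at 2.19 Å and O6-C9 at 2.08 Å at the transition state of the substituted carbon at carbon path, and the transition state of the substituted carbon at carbon path is central. On the other side we find C4-C9 at 2.17 Å and O6-C2 at 2.19 Å at the transition state of the substituted carbon at oxygen path, and the transition state of the substituted carbon at oxygen path is early.

A second pair of barriers belongs on the board: the barrier in electronic energy above the separated molecules at B3LYP-D3(BJ)/def2-SVP in the gas phase on the substituted carbon at oxygen path, 9.7 kcal/mol, is lower than that on the substituted carbon at carbon path, 15.8 kcal/mol. The products come next: the reaction energy in electronic energy between the separate, relaxed molecules of the two sides at ωB97M-V/def2-TZVP//B3LYP-D3(BJ)/def2-SVP in the gas phase on the substituted carbon at carbon path, -28.5 kcal/mol, is higher than that on the substituted carbon at oxygen path, -32.9 kcal/mol.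

Now we go back to the saddle points and read the charges. The alkene carbons carry a charge of -0.02 e on C2 at the transition state of the substituted carbon at carbon path and a charge of -0.22 e on C9. Their counterparts carry a charge of 0.09 e on C2 at the transition state of the substituted carbon at oxygen path and a charge of -0.34 e on C9. At the nitrone carbon, the charge on C4 at the transition state of the substituted carbon at carbon path, -0.04 e, and that at the transition state of the substituted carbon at oxygen path, -0.02 e, are about the same. At the nitrone oxygen, the charge on O6 at the transition state of the substituted carbon at carbon path, -0.43 e, is more positive than that at the transition state of the substituted carbon at oxygen path, -0.47 e.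

Does the charge on O6 at the transition state go along with the barrier?

In this pair the lower barrier in electronic energy above the separated molecules at ωB97M-V/def2-TZVP//B3LYP-D3(BJ)/def2-SVP in the gas phase goes with the more negative charge on O6 at the transition state.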